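Looking at `c1c(ccc(c1C#N)C#N)/N=N/[c:9]1c(O)cc[c:4]([cH:7]1)-c1ccccc1.[CH3:5]>>c1c(/N=N/[C:9]2C(O)=CC=[C:4](c3ccccc3)[C@H:7]2[CH3:5])ccc(c1C#N)C#N`, the forecaster thought that the methyl radical should take C7 as its target and that C7 should turn tetrahedral. What happens here is an addition of a small carbon radical to a ring carbon of a six-membered aromatic ring. The forecaster pictured the unpaired electron of the adduct spread over C9, over C4 and over the ring carbon para to C7. It reasoned that spin on C9 could run into the azo unit and on toward the dicyanophenyl ring. It thought that spin on C4 could spread into the phenyl ring. Both substituents should then stabilize the adduct, and the addition should be clearly exothermic.

For the barrier, the forecaster assumed that methyl addition to a plain benzene ring would serve as the reference, with a cost that would come mainly from beginning to disrupt the ring. The extended conjugation should pay back part of that cost at the saddle point. The forecaster argued that the electron-withdrawing azo aryl unit should suit a slightly nucleophilic methyl radical. The hydroxyl group was thought to have little direct effect from its position meta to C7. The two substituted carbons beside C7 should add a small penalty, but the forecaster judged that the small methyl radical would keep that penalty minor. Weak attraction between the partners at long range should also reduce an electronic barrier counted from separated molecules. The forecaster concluded that the barrier should sit somewhat under the benzene reference. With a more exothermic reaction, the transition state should be early, and the forming C7-C5 bond should be slightly longer than in the benzene case.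

The energies and structures were obtained with a neural network potential named OrbMol v2. Gas-phase electronic energy is meant, counted from the isolated molecules.

For this addition the calculation returns a barrier that comes to 5.0 kcal/mol. The blind forecast of 6.0 kcal/mol for the barrier lies 1.0 kcal/mol over the calculated value. Between the two sides stands a -25.8 kcal/mol reaction energy between the separated, relaxed molecules of the two sides. A single starting conformer stands behind the barrier.

The geometry comes next, with the ring bonds C9-C7 and C7-C4 beside the bond that forms. The reactant picture has C9-C7 of length 1.40 Å at the reactant end and C7-C4 measuring 1.38 Å in the path's first minimum. The product picture has a C9-C7 separation of 1.50 Å in the path's last minimum and C7-C4 measuring 1.50 Å at the path's product end, with C7-C5 measuring 1.55 Å at the product end. The saddle point has C9-C7 at 1.42 Å at the saddle point and C7-C4 measuring 1.40 Å in the transition state, along with a C7-C5 distance of 2.28 Å in the transition state. The guess of 2.33 Å for C7-C5 is 0.05 Å longer than the calculated value. The potential approximates ωB97M-V/def2-TZVPD. The energy of the separated reactants was raised by four tenths of a kcal/mol, a correction fitted to DFT on related steps.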